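Two bonds have to be made in `C[c:4]1o[c:7](C)[cH:1][cH:9]1.Fc1cccc([CH:3]=[O:2])c1>>C[C@@:4]12O[C@@:7](C)([CH:1]=[CH:9]1)[O:2][C@@H:3]2c1cccc(F)c1`: C4-C3 and C7-O2. C4 and C7 are the two ring carbons of `Cc1ccc(C)o1` that carry the methyl groups and flank the ring oxygen. C3 and O2 are the two ends of the aldehyde group of `O=Cc1cccc(F)c1`, whose benzene ring also carries a fluorine. No atom leaves either molecule, and the product `C[C@@]12C=C[C@@](C)(O1)[C@@H](c1cccc(F)c1)O2` holds every atom of both.

What becomes of the other bonds? C3-O2 drops to a single bond. C4-C9 and C1-C7 each drop to a single bond, and C9-C1 rises to a double bond. The ring oxygen of `C[c:4]1[cH:9][cH:1][c:7](C)o1` stays bonded to C4 and C7, as a bridge between them in the product.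

The step drawn here, read from left to right, is a hetero-Diels-Alder reaction of a diene with a heterodienophile.

Where do the structures come from? The saddle point and the minima on both sides were optimised at B3LYP-D3(BJ)/def2-SVP in the gas phase. At the saddle point the reacting atoms C4, C3, O2, C7, C1 and C9 form a ring of six atoms, and the shape is exo. Every other level in this text is a single point on those structures.

A barrier is always a barrier at some level. How far does the number differ from one level to the next, and which way does each shift go?

Unless the sentence names something else, read every energy as electronic energy at B3LYP-D3(BJ)/def2-SVP in the gas phase and every barrier as measured from the separated molecules.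

The level of the geometry holds a dispersion term, and the energy can also be taken with that term left out. In the calculation, at B3LYP-D3(BJ)/def2-SVP, in electronic energy, the D3(BJ) dispersion term lowers the barrier, counted from the separated molecules, by 9.6 kcal/mol.

The next level changes both functional and basis set. Going from B3LYP-D3(BJ)/def2-SVP to M06-2X/6-311+G(d,p)//B3LYP-D3(BJ)/def2-SVP, in electronic energy in the gas phase, moves the barrier, counted from the separated molecules, by 0.5 kcal/mol: the two values count as about the same.

The third level in line changes both as well. Going from B3LYP-D3(BJ)/def2-SVP to ωB97X-D/def2-TZVP//B3LYP-D3(BJ)/def2-SVP, in electronic energy in the gas phase, raises the barrier, counted from the separated molecules, by 3.9 kcal/mol.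

With the shifts told, how high is the barrier itself at each level? The step has a barrier of 21.0 kcal/mol at B3LYP-D3(BJ)/def2-SVP in the gas phase, in electronic energy, above the separated molecules. With the dispersion term left out, the computed step has a barrier of 30.6 kcal/mol at B3LYP/def2-SVP//B3LYP-D3(BJ)/def2-SVP in the gas phase, in electronic energy, above the separated molecules. Next in line stands a barrier of 20.5 kcal/mol at M06-2X/6-311+G(d,p)//B3LYP-D3(BJ)/def2-SVP in the gas phase, in electronic energy, above the separated molecules. Closing the row, the calculation arrives at a barrier of 24.9 kcal/mol at ωB97X-D/def2-TZVP//B3LYP-D3(BJ)/def2-SVP in the gas phase, in electronic energy, above the separated molecules.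

What separates the two ends of the path, the reactants and the product, at these same levels? Taken in the same order, the step begins with a 6.3 kcal/mol reaction energy at B3LYP-D3(BJ)/def2-SVP in the gas phase, in electronic energy, between the separate, relaxed molecules of the two sides. With the dispersion term left out, the computed step has a 15.8 kcal/mol reaction energy at B3LYP/def2-SVP//B3LYP-D3(BJ)/def2-SVP in the gas phase, in electronic energy, between the separate, relaxed molecules of the two sides. Next in line stands a 0.7 kcal/mol reaction energy at M06-2X/6-311+G(d,p)//B3LYP-D3(BJ)/def2-SVP in the gas phase, in electronic energy, between the separate, relaxed molecules of the two sides. Closing the row, the calculation arrives at a 4.9 kcal/mol reaction energy at ωB97X-D/def2-TZVP//B3LYP-D3(BJ)/def2-SVP in the gas phase, in electronic energy, between the separate, relaxed molecules of the two sides.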